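`C/C(C(=O)N(C)C)=[C:4]1\[CH2:5][C:3](=O)[O:2]1>>CC(C(=O)N(C)C)=[C:4]=[O:2].O=[C:3]=[CH2:5]`

Start with what sits on the ring. The reactant `C/C(C(=O)N(C)C)=[C:4]1\[CH2:5][C:3](=O)[O:2]1` has a four-membered ring of three carbons and one oxygen. C3 carries a carbonyl oxygen and is bonded to the ring oxygen O2. C5 is a methylene carbon with two hydrogens, placed between C3 and C4. C4 is also bonded to O2, and it has a double bond out of the ring to a carbon that bears a methyl group and a dimethylamide group.

As drawn, from left to right, this step is a [2+2] cycloreversion of a 4-alkylidene beta-lactone to two ketenes.

Two ring bonds break, C5-C4 and C3-O2, and these are opposite sides of the ring. C5-C3 rises to a double bond, and C3 now bears two double bonds, one to C5 and one to its carbonyl oxygen: this fragment is the unsubstituted ketene `C=C=O`. O2-C4 rises to a double bond, and C4 now bears two double bonds, one to O2 and one to the carbon with the methyl and dimethylamide groups: this fragment is the substituted ketene `CC(=C=O)C(=O)N(C)C`.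

In this class one molecule passes through the saddle point; level, geometries and harmonic frequencies: B3LYP-D3(BJ)/def2-SVP, gas phase; both barriers count from the reactant at its lowest located minimum. A barrier with zero-point energy is the electronic barrier plus the change in the energy that vibrations retain at absolute zero. This step's barrier: 47.5 kcal/mol in electronic energy, 44.7 kcal/mol with zero-point energy; the correction is -2.8 kcal/mol. In the 54 steps counted for this class the median correction is -2.8 kcal/mol, four in five from -3.1 kcal/mol to -2.6 kcal/mol; this step's correction lies inside that range. On a further step of the class take 2.8 kcal/mol off the electronic barrier and keep a margin of 0.3 kcal/mol: that held in at least four of five counted steps. Here: 44.7 kcal/mol with the median correction, 44.7 kcal/mol by the calculation: 0.0 kcal/mol apart, inside the margin.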